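Two bonds have to be made in `CC(C)/[CH:4]=[S+:2]/[O-:3].C/[CH:8]=[CH:9]\C(F)(F)F>>CC(C)[C@@H:4]1[S:2][O:3][C@@H:8](C)[C@H:9]1C(F)(F)F`: C4-C9 and O3-C8. C4-S2 drops to a single bond, and C9-C8 drops to a single bond. Reading the drawing as a chemist planning the reaction, C4 carries the isopropyl group and a hydrogen and is doubly bound to S2. S2 carries a positive charge and is joined to O3, the atom with the negative charge. On the alkene, C8 carries the methyl group and C9 the trifluoromethyl group. In the product those groups stay where they were, and C4, C8 and C9 are drawn as stereocentres. The ring atoms run C4, S2, O3, C8, C9 and back to C4, five in all.

The step drawn here, read from left to right, is a 1,3-dipolar cycloaddition of a sulfine (a thiocarbonyl oxide) to an alkene.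

Two things are open before anyone weighs up this reaction. How high is the barrier to joining these two molecules? And how far does that figure differ from one level of theory to another? The saddle point and the minima on both sides were optimised at B3LYP-D3(BJ)/def2-SVP, and every other level here is a single point on those geometries. What follows is electronic energy at B3LYP-D3(BJ)/def2-SVP in the gas phase wherever nothing else is named, with each barrier counted from the separated molecules.

Start with the shifts. The first level to try swaps the basis set. Set against B3LYP-D3(BJ)/def2-SVP, B3LYP-D3(BJ)/6-31G(d)//B3LYP-D3(BJ)/def2-SVP moves the barrier, counted from the separated molecules, by 0.8 kcal/mol, which counts as about the same, both in electronic energy in the gas phase. The next level keeps that new basis set and leaves the dispersion term out. Set against B3LYP-D3(BJ)/def2-SVP, B3LYP/6-31G(d)//B3LYP-D3(BJ)/def2-SVP raises the barrier, counted from the separated molecules, by 10.6 kcal/mol, both in electronic energy in the gas phase. The last level returns to the original basis set and brings in a different functional. Set against B3LYP-D3(BJ)/def2-SVP, ωB97X-D/def2-SVP//B3LYP-D3(BJ)/def2-SVP raises the barrier, counted from the separated molecules, by 5.2 kcal/mol, both in electronic energy in the gas phase.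

Now the barriers themselves, in the same order of levels. The reference for those shifts is a barrier in electronic energy above the separated molecules at B3LYP-D3(BJ)/def2-SVP in the gas phase that comes to 4.8 kcal/mol. With the basis set swapped, the calculation has a barrier in electronic energy above the separated molecules at B3LYP-D3(BJ)/6-31G(d)//B3LYP-D3(BJ)/def2-SVP in the gas phase that comes to 5.6 kcal/mol. The next level in line has a barrier in electronic energy above the separated molecules at B3LYP/6-31G(d)//B3LYP-D3(BJ)/def2-SVP in the gas phase that comes to 15.4 kcal/mol. The last one has a barrier in electronic energy above the separated molecules at ωB97X-D/def2-SVP//B3LYP-D3(BJ)/def2-SVP in the gas phase that comes to 10.0 kcal/mol.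

What about the closed ring, set against the two starting molecules? The reference here is a reaction energy of -48.2 kcal/mol in electronic energy between the separate, relaxed molecules of the two sides at B3LYP-D3(BJ)/def2-SVP in the gas phase. The swapped basis set brings a reaction energy of -46.2 kcal/mol in electronic energy between the separate, relaxed molecules of the two sides at B3LYP-D3(BJ)/6-31G(d)//B3LYP-D3(BJ)/def2-SVP in the gas phase. Next in line stands a reaction energy of -36.2 kcal/mol in electronic energy between the separate, relaxed molecules of the two sides at B3LYP/6-31G(d)//B3LYP-D3(BJ)/def2-SVP in the gas phase. The last level has a reaction energy of -53.4 kcal/mol in electronic energy between the separate, relaxed molecules of the two sides at ωB97X-D/def2-SVP//B3LYP-D3(BJ)/def2-SVP in the gas phase. Outside that comparison, ωB97M-V/def2-TZVP, which benchmarks usually find more accurate, gives this step a barrier of 17.4 kcal/mol and a reaction energy of -38.2 kcal/mol on the same geometries.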